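In `COC(=O)C[N+:4](=[CH2:3])[O-:2]`, the reacting carbon C3 is a bare methylene end, double-bonded to N4. N4 carries the formal positive charge and a methylene arm that ends in an ester group, and O2, bonded to N4, carries the formal negative charge. In `COC(=O)C[C:7]#[CH:8]`, the triple bond joins C8, which bears hydrogen, to C7, which bears a methylene arm with its own ester group. The drawn product is `COC(=O)C[N:4]1[CH2:3][C:7](CC(=O)OC)=[CH:8][O:2]1`.

As drawn, from left to right, this step is a 1,3-dipolar cycloaddition of a nitrone to an alkyne.

Two bonds form, C3-C7 and O2-C8, and a five-membered ring closes that holds O2, N4, C3, C7 and C8. C3-N4 drops to a single bond, and C7-C8 drops to a double bond.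

How high is the barrier to this ring closure? Is that height one number, or does it change with the kind of energy and with the point from which it is counted? An answer needs a convention. Energies are given in electronic energy at ωB97M-V/def2-TZVP//B3LYP-D3(BJ)/def2-SVP in the gas phase and a barrier is counted from the separated molecules, unless something else is named. For this step the calculation finds a barrier that comes to 9.6 kcal/mol above the separated molecules, in electronic energy at ωB97M-V/def2-TZVP//B3LYP-D3(BJ)/def2-SVP in the gas phase.

What becomes of that height as further terms join the bare electronic energy? Zero-point energy comes next, with a barrier that comes to 11.4 kcal/mol above the separated molecules, in electronic energy with zero-point energy at ωB97M-V/def2-TZVP//B3LYP-D3(BJ)/def2-SVP in the gas phase. Enthalpy follows with a barrier that comes to 10.6 kcal/mol above the separated molecules, in enthalpy at ωB97M-V/def2-TZVP//B3LYP-D3(BJ)/def2-SVP in the gas phase. Free energy then brings a barrier that comes to 25.7 kcal/mol above the separated molecules, in free energy (harmonic, 1 atm) at ωB97M-V/def2-TZVP//B3LYP-D3(BJ)/def2-SVP in the gas phase. A separate treatment of the low modes gives a barrier that comes to 26.0 kcal/mol above the separated molecules, in free energy (low modes after Grimme, 1 atm) at ωB97M-V/def2-TZVP//B3LYP-D3(BJ)/def2-SVP in the gas phase.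

The standard state of a free energy for dissolved molecules is the fixed concentration to which every species is referred. On that footing the harmonic treatment gives a barrier that comes to 23.8 kcal/mol above the separated molecules, in free energy (harmonic, 1 M) at ωB97M-V/def2-TZVP//B3LYP-D3(BJ)/def2-SVP in the gas phase. The low-mode treatment gives a barrier that comes to 24.1 kcal/mol above the separated molecules, in free energy (low modes after Grimme, 1 M) at ωB97M-V/def2-TZVP//B3LYP-D3(BJ)/def2-SVP in the gas phase.

From where is the height counted? So far the zero has been the two separated molecules. The two partners also form a complex, the minimum at the reactant end of the path, and that complex is a zero of its own. From it the path has a barrier that comes to 17.2 kcal/mol above the complex of the two partners, in electronic energy at ωB97M-V/def2-TZVP//B3LYP-D3(BJ)/def2-SVP in the gas phase.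

The gap between the two zeros can also be stated directly. Counted from the complex of the two partners the barrier in electronic energy at B3LYP-D3(BJ)/def2-SVP in the gas phase is 11.3 kcal/mol higher than counted from the separated molecules. One caution: in a basis of this size each partner borrows the other's basis functions once the two are close, which lowers the complex and the transition state by a few kcal/mol against the separated molecules (basis-set superposition).

Where does the step lead? The path closes with a -45.8 kcal/mol reaction energy between the minima at the two ends of the path, in electronic energy at B3LYP-D3(BJ)/def2-SVP in the gas phase. The step has a -47.9 kcal/mol reaction energy between the minima at the two ends of the path, in electronic energy at ωB97M-V/def2-TZVP//B3LYP-D3(BJ)/def2-SVP in the gas phase.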